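`C[S@:7](=O)[O:1][CH2:2][C:4]#[C:6]C1CC1>>C[S:7](=O)(=[O:1])[C:6](C1CC1)=[C:4]=[CH2:2]`

`C[S@:7](=O)[O:1][CH2:2][C:4]#[C:6]c1ccccc1>>C[S:7](=O)(=[O:1])[C:6](c1ccccc1)=[C:4]=[CH2:2]`

The two reactions shown share their class: either one, taken from left to right as drawn, is a [2,3] rearrangement of a propargyl sulfinate to an allenyl sulfone.

The single change between the two structures is the group on C6: a cyclopropyl ring in the cyclopropyl member, a phenyl ring in the phenyl member. On the left-hand side of each reaction stands a propargyl sulfinate. There S7 carries a methyl group and a doubly bonded oxygen and is linked through O1 to the methylene carbon C2, and C2 is joined to C4, which is triply bonded to C6. On the right-hand side stands an allenyl sulfone: S7 carries two doubly bonded oxygens, one of them O1, and C6, C4 and C2 make up the allene, with C2 as its methylene end. The right-hand side of both members has C6-S7 as a new bond, and C2-O1 is lost. O1-S7 rises to a double bond. C4-C2 rises to a double bond. C6-C4 drops from a triple to a double bond. The varied group stands directly on C6, an atom whose bonds change, on both sides of each reaction: at the alkyne end on the left-hand side, and on the allene carbon that bears S7 on the right-hand side.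

The same structures, those optimised at B3LYP-D3(BJ)/def2-SVP, are used at both levels; lower means further towards the negative; at 1.0 kcal/mol or less apart, two reaction energies are too close to call; right-hand side less left-hand side, taken between the reactant and the product, each at its lowest located minimum: that is either member's reaction energy; what is compared throughout is the electronic reaction energy in the gas phase.

The cyclopropyl member has a reaction energy of 0.8 kcal/mol at B3LYP-D3(BJ)/def2-SVP, the phenyl member one of 1.7 kcal/mol: a difference of 0.9 kcal/mol, too close to call.

Taken at ωB97M-V/def2-TZVP, the reaction energy is -12.0 kcal/mol in the cyclopropyl member's case and -10.9 kcal/mol in the phenyl member's; the two differ by 1.1 kcal/mol, with the cyclopropyl member the lower.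

Subtracting the cyclopropyl member's reaction energy from the phenyl member's gives the energy of a formal exchange: the phenyl member's reaction forwards, the cyclopropyl member's backwards.

The step from B3LYP-D3(BJ)/def2-SVP to ωB97M-V/def2-TZVP changes the reaction energy of the cyclopropyl member by -12.8 kcal/mol and that of the phenyl member by -12.6 kcal/mol; the difference was +0.9 kcal/mol and becomes +1.1 kcal/mol: a change of 0.2 kcal/mol.

From 33 reactions of this class 39 pairs were formed and counted: this change of level shifts a reaction energy by 12.5 kcal/mol and the difference within a pair by 0.4 kcal/mol, median sizes; in eight pairs out of ten the difference changes by at most 1.3 kcal/mol; for the 13 pairs that can be ranked at B3LYP-D3(BJ)/def2-SVP, the ranking at ωB97M-V/def2-TZVP is the same in 8, reversed in none and too close to call in 5; this pair is one of the pairs counted for the class.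

If a pair is a new one of this class, the difference at ωB97M-V/def2-TZVP can be put equal to the one at B3LYP-D3(BJ)/def2-SVP, a rule that is off by 1.3 kcal/mol or less eight times out of ten; of the 13 ranked pairs the ranking survives in 8; single reaction energies are shifted at least twice as much, 12.5 kcal/mol against 0.4 kcal/mol in the median; what is measured is the change of level, not the error of either level.

The rule, applied to this pair, misses by 0.2 kcal/mol, within the 1.3 kcal/mol allowed; no ranking can be given at B3LYP-D3(BJ)/def2-SVP; at ωB97M-V/def2-TZVP the cyclopropyl member is the lower.

How often such an estimate holds was counted on some computed cases of the class; for further cases it may hold less often.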